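Note to self, start from the drawing and the groups at the reacting atoms: `N#Cc1cccc([CH2:9][OH:7])c1.C/[CH:8]=[N:4]/C>>N#Cc1cccc([CH:9]=[O:7])c1.C[CH2:8][NH:4]C`.

As drawn, from left to right, this step is an uncatalysed transfer of two hydrogens from an alcohol to an imine.

The alcohol is `N#Cc1cccc([CH2:9][OH:7])c1`, a benzene ring with two substituents, a cyano group and a hydroxymethyl group, with one ring carbon between them. The reacting carbon C9 is the carbon of that hydroxymethyl group: it is bonded to the ring, to O7 and to two hydrogens, H9 and one that stays on C9. O7 is bonded to C9 and to H7. The two hydrogens that change partners therefore sit on neighbouring atoms, C9 and O7. None of the ring bonds or the bonds of the cyano group changes.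

The imine is `C/[CH:8]=[N:4]/C`, with a double bond between C8 and N4. C8 bears a methyl group and one hydrogen, and N4 bears a methyl group and no hydrogen. As drawn, the two methyl groups stand on opposite sides of that double bond. C8 and N4 are the two atoms that take up hydrogen.

Four bonds to hydrogen are involved. H9-C9 breaks and H9-C8 forms, so H9 is then bonded to the imine carbon. O7-H7 breaks and H7-N4 forms, so H7 is then bonded to the imine nitrogen. C9-O7 rises to a double bond. C8-N4 drops to a single bond. The two molecules exchange hydrogens alone: the drawing has no new bond between a carbon, nitrogen or oxygen of one molecule and a carbon, nitrogen or oxygen of the other, and the right-hand side again has two separate molecules.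

New in the products: an aldehyde group at C9 in `N#Cc1cccc(C=O)c1`, and in `C[CH2:8][NH:4]C` an ethyl group and a methyl group on a secondary amine nitrogen, N4.

B3LYP-D3(BJ)/def2-SVP for energies, geometries and harmonic frequencies alike, ideal gases at 298.15 K and 1 atm each; in this class two molecules meet at the saddle point, and barriers count from the separated molecules. Added here are the changes in zero-point energy and thermal enthalpy and the entropy term, which is minus the temperature times the change in entropy. This reaction's barrier: 15.7 kcal/mol in electronic energy, 26.3 kcal/mol in free energy; the correction is +10.6 kcal/mol. Two molecules become one unit at the saddle point, so free motion turns into vibration: the entropy term alone comes to +12.8 kcal/mol. 76 reactions counted for the class: a median correction of +10.6 kcal/mol, four in five between +10.0 kcal/mol and +12.3 kcal/mol; here it lies inside that range. What to try on a further reaction of the class: add 10.6 kcal/mol, allow a margin of 1.7 kcal/mol; at least four cases in five stayed inside that. Here: 26.3 kcal/mol by the sum, 26.3 kcal/mol by the calculation: 0.0 kcal/mol apart, inside the margin.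

How often such an estimate holds was counted on some computed cases of the class; for further cases it may hold less often.

This step's electronic barrier is better taken from ωB97M-V/def2-TZVP, which on the same geometries gives 26.0 kcal/mol.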